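`[c:2]1c(N(C[CH:1]=[CH2:4])C=O)ccc(c1S(NC(Nc1nc(cc(OC)n1)OC)=O)(=O)=O)C(N(C)C)=O`

Two bonds carry this step, C4-C2 and C4-C1, and the drawing shows both: `[c:2]1c(N(C[CH:1]=[CH2:4])C=O)ccc(c1S(NC(Nc1nc(cc(OC)n1)OC)=O)(=O)=O)C(N(C)C)=O>>CN(C)C(c1c(S(=O)(NC(Nc2nc(cc(n2)OC)OC)=O)=O)[c:2]2c(N(C[CH:1][CH2:4]2)C=O)cc1)=O`. In kind, the step is an attack of an aryl radical on an allyl group that closes a six-membered ring. As drawn, C4-C2 forms and C4-C1 becomes single. The drawing has no bond breaking outright.

What sits around the reacting atoms? C2 is a carbon of the benzene ring with no hydrogen on it, and the open valence stands there. One neighbour of C2 bears the sulfonyl group, which runs on through a urea to the dimethoxypyrimidine; the other neighbour bears the nitrogen. That nitrogen carries a formyl group and the allyl chain, with C1 as the inner alkene carbon and C4 as the terminal methylene. The dimethylamide group stands on the ring carbon next to the one with the sulfonyl group. In the product, C4 is a methylene joined to C2 and C1, and the open valence stands on C1.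

How close do C4 and C2 come at the saddle point? The optimised transition state has C4-C2 at 2.38 Å in the transition state, set against a C4-C2 distance of 1.51 Å at the path's product end. And which picture does the C4-C1 bond stand nearest? The three structures show C4-C1 at 1.32 Å at the reactant end of the path, a C4-C1 distance of 1.34 Å in the transition structure and a C4-C1 distance of 1.49 Å in the path's last minimum.

What does it cost to reach that saddle point, and where does the step finish? For the energies, values are gas-phase electronic energy, counted from the minimum on the reactant side. Both geometries and energies come from a neural network potential, OrbMol v2. The ring closure has a barrier that comes to 1.4 kcal/mol. The step finishes with a reaction energy of -39.1 kcal/mol between the path's two minima. One starting conformer lies behind the barrier. The potential aims to copy ωB97M-V/def2-TZVPD.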